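We have two molecules on the board, `C=C/[CH:7]=[N+:3](/C)[O-:6]` and `CO[C:4](C)=[CH2:8]`. In the first, C7 carries a vinyl group and one hydrogen and is doubly bonded to N3. N3 carries a methyl group and O6, with the positive formal charge on N3 and the negative one on O6. In the second, C4 carries a methoxy group and a methyl group and is doubly bonded to C8, a methylene end. The product is drawn as `C=C[C@H:7]1[N:3](C)[O:6][CH2:8][C@:4]1(C)OC`. As drawn, from left to right, this step is a 1,3-dipolar cycloaddition of a nitrone to an alkene.

Let us see which atoms pair up. C7, with its vinyl group, meets C4, with its methoxy and methyl groups, and O6 meets the methylene carbon C8. C7-C4 forms and O6-C8 forms, and the product has a ring of five atoms: C7, N3, O6, C8 and C4. C7-N3 drops to a single bond, and C4-C8 drops to a single bond. In the product, N3 and O6 carry no formal charge, and C7 and C4 are both drawn with a defined configuration.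

The saddle point and the minima on both sides are optimised at B3LYP-D3(BJ)/def2-SVP, and every other level here is a single point on those geometries. At the saddle point the reacting atoms form a ring of five atoms, and the shape is exo. Endo and exo go by the alkene's methyl group here, and not by its ether group. How high is the barrier? What does the reaction energy come to? And how far do the two numbers differ from level to level?

Unless something else is named, barriers are counted from the separated molecules and given in electronic energy, in the gas phase, at B3LYP-D3(BJ)/def2-SVP. The calculation gives a barrier of 20.4 kcal/mol above the separated molecules, in electronic energy at B3LYP-D3(BJ)/def2-SVP in the gas phase. For the two sides of the step it has a -14.6 kcal/mol reaction energy between the separate, relaxed molecules of the two sides, in electronic energy at B3LYP-D3(BJ)/def2-SVP in the gas phase.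

We keep the functional of the optimisation and change the basis set. What does the barrier come to then? The first single point shows a barrier of 19.7 kcal/mol above the separated molecules, in electronic energy at B3LYP-D3(BJ)/6-31G(d)//B3LYP-D3(BJ)/def2-SVP in the gas phase. Beside it stands a -16.0 kcal/mol reaction energy between the separate, relaxed molecules of the two sides, in electronic energy at B3LYP-D3(BJ)/6-31G(d)//B3LYP-D3(BJ)/def2-SVP in the gas phase. Going from B3LYP-D3(BJ)/def2-SVP to B3LYP-D3(BJ)/6-31G(d)//B3LYP-D3(BJ)/def2-SVP, in electronic energy in the gas phase, moves the barrier, counted from the separated molecules, by 0.7 kcal/mol: the two values count as about the same.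

And with a third basis set? The second single point shows a barrier of 26.6 kcal/mol above the separated molecules, in electronic energy at B3LYP-D3(BJ)/def2-TZVP//B3LYP-D3(BJ)/def2-SVP in the gas phase. Its companion for the two sides is a -6.9 kcal/mol reaction energy between the separate, relaxed molecules of the two sides, in electronic energy at B3LYP-D3(BJ)/def2-TZVP//B3LYP-D3(BJ)/def2-SVP in the gas phase. Going from B3LYP-D3(BJ)/def2-SVP to B3LYP-D3(BJ)/def2-TZVP//B3LYP-D3(BJ)/def2-SVP, in electronic energy in the gas phase, raises the barrier, counted from the separated molecules, by 6.2 kcal/mol.

Two single points remain, and both use another functional. What do they give? With the basis set of the optimisation, we find a barrier of 22.2 kcal/mol above the separated molecules, in electronic energy at ωB97X-D/def2-SVP//B3LYP-D3(BJ)/def2-SVP in the gas phase. The two sides of the step here stand at a -22.4 kcal/mol reaction energy between the separate, relaxed molecules of the two sides, in electronic energy at ωB97X-D/def2-SVP//B3LYP-D3(BJ)/def2-SVP in the gas phase. Going from B3LYP-D3(BJ)/def2-SVP to ωB97X-D/def2-SVP//B3LYP-D3(BJ)/def2-SVP, in electronic energy in the gas phase, raises the barrier, counted from the separated molecules, by 1.8 kcal/mol.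

The last single point uses another basis set as well. It shows a barrier of 25.7 kcal/mol above the separated molecules, in electronic energy at ωB97X-D/6-311+G(d,p)//B3LYP-D3(BJ)/def2-SVP in the gas phase. Next to that we write a -17.6 kcal/mol reaction energy between the separate, relaxed molecules of the two sides, in electronic energy at ωB97X-D/6-311+G(d,p)//B3LYP-D3(BJ)/def2-SVP in the gas phase. Going from B3LYP-D3(BJ)/def2-SVP to ωB97X-D/6-311+G(d,p)//B3LYP-D3(BJ)/def2-SVP, in electronic energy in the gas phase, raises the barrier, counted from the separated molecules, by 5.3 kcal/mol.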